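Let us look at what sits on the atoms that react in `C=C/[CH:3]=[N+:4](/C)[O-:9].C[C:6](C)=[CH:7][N+](=O)[O-]>>C=C[C@H:3]1[N:4](C)[O:9][C@@H:7]([N+](=O)[O-])[C:6]1(C)C`. C3 carries a vinyl group and one hydrogen, and it is double-bonded to N4. N4 carries a methyl group and O9, with the positive formal charge on N4 and the negative one on O9. On the other molecule, C6 carries two methyl groups and no hydrogen, and it is double-bonded to C7. C7 carries the nitro group and one hydrogen.

Now we compare the two sides of the arrow. C3-C6 forms and O9-C7 forms. C3-N4 drops to a single bond, and C6-C7 drops to a single bond. The product has a five-membered ring, running from C3 through N4, O9, C7 and C6 back to C3. In that ring C3 still carries its vinyl group, N4 its methyl group, C6 both methyl groups and C7 the nitro group.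

The step drawn here, read from left to right, is a 1,3-dipolar cycloaddition of a nitrone to an alkene.

The saddle point of this step is exo, and at it the reacting atoms form a ring of five atoms. That saddle point and the minima on both sides were optimised at B3LYP-D3(BJ)/def2-SVP, and every other level here is a single point on those geometries. So we have a few open questions on the board. How high is the barrier at the geometry's own level? What does each of the other levels give for this one saddle point? How far does each value stand from the geometry's own?

To begin, unless something else is named, an energy here is an electronic energy at B3LYP-D3(BJ)/def2-SVP in the gas phase and a barrier is counted from the separated molecules. For our saddle point the calculation finds a 14.3 kcal/mol barrier in electronic energy above the separated molecules at B3LYP-D3(BJ)/def2-SVP in the gas phase. We now keep the structures and take the single points one by one. The first entry on the board is a 25.6 kcal/mol barrier in electronic energy above the separated molecules at B3LYP/6-31G(d)//B3LYP-D3(BJ)/def2-SVP in the gas phase. Beside it we write a 14.5 kcal/mol barrier in electronic energy above the separated molecules at B3LYP-D3(BJ)/6-31G(d)//B3LYP-D3(BJ)/def2-SVP in the gas phase. The third entry is a 20.6 kcal/mol barrier in electronic energy above the separated molecules at M06-2X/def2-TZVP//B3LYP-D3(BJ)/def2-SVP in the gas phase. The fourth and final entry is a 21.6 kcal/mol barrier in electronic energy above the separated molecules at ωB97X-D/def2-TZVP//B3LYP-D3(BJ)/def2-SVP in the gas phase.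

Now we turn to the two ends of the path, in the same order. The geometry's own level has a -24.0 kcal/mol reaction energy in electronic energy between the separate, relaxed molecules of the two sides at B3LYP-D3(BJ)/def2-SVP in the gas phase. The first single point gives a -14.7 kcal/mol reaction energy in electronic energy between the separate, relaxed molecules of the two sides at B3LYP/6-31G(d)//B3LYP-D3(BJ)/def2-SVP in the gas phase. Next on the board comes a -24.5 kcal/mol reaction energy in electronic energy between the separate, relaxed molecules of the two sides at B3LYP-D3(BJ)/6-31G(d)//B3LYP-D3(BJ)/def2-SVP in the gas phase. The third entry is a -29.0 kcal/mol reaction energy in electronic energy between the separate, relaxed molecules of the two sides at M06-2X/def2-TZVP//B3LYP-D3(BJ)/def2-SVP in the gas phase. The fourth is a -26.3 kcal/mol reaction energy in electronic energy between the separate, relaxed molecules of the two sides at ωB97X-D/def2-TZVP//B3LYP-D3(BJ)/def2-SVP in the gas phase.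

Back to the barriers, and to the last of our questions, taking each single point against the geometry's own level. We start with the first entry: going from B3LYP-D3(BJ)/def2-SVP to B3LYP/6-31G(d)//B3LYP-D3(BJ)/def2-SVP, in electronic energy in the gas phase, raises the barrier, counted from the separated molecules, by 11.3 kcal/mol. The second entry comes next: going from B3LYP-D3(BJ)/def2-SVP to B3LYP-D3(BJ)/6-31G(d)//B3LYP-D3(BJ)/def2-SVP, in electronic energy in the gas phase, moves the barrier, counted from the separated molecules, by 0.2 kcal/mol: the two values count as about the same. Then the third: going from B3LYP-D3(BJ)/def2-SVP to M06-2X/def2-TZVP//B3LYP-D3(BJ)/def2-SVP, in electronic energy in the gas phase, raises the barrier, counted from the separated molecules, by 6.3 kcal/mol. And for the fourth, going from B3LYP-D3(BJ)/def2-SVP to ωB97X-D/def2-TZVP//B3LYP-D3(BJ)/def2-SVP, in electronic energy in the gas phase, raises the barrier, counted from the separated molecules, by 7.3 kcal/mol.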